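Student: How high is the barrier of this rearrangement, and how does the number depend on the level at which it is evaluated?

Tutor: Begin with the ring of atoms in which the bonds change. Trace it in the reactant `CO[C:4](=[CH2:6])[O:2][CH2:1][C:8](C(C)C)=[CH2:3]`: C6, C4, O2, C1, C8, C3. These atoms make an open chain in the drawn molecule, with the two methylene ends C6 and C3 unbonded. At the saddle point the reacting atoms form a ring of six atoms, and its shape is a boat. Now read the changes around it. C6-C3 forms. O2-C1 breaks. C4-O2 rises to a double bond, and so does C1-C8. C6-C4 drops to a single bond, and C8-C3 does likewise. What comes out is the methyl ester `CO[C:4]([CH2:6][CH2:3][C:8](C(C)C)=[CH2:1])=[O:2]`, with the isopropyl group still on C8 and the methoxy group still on C4.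

Before any energy, the convention: barriers are counted from the reactant at its lowest located minimum; unless something else is named they are given in electronic energy, in the gas phase, at B3LYP-D3(BJ)/def2-SVP. The saddle point and the minima on both sides were optimised at that level, and every other level is a single point on those geometries. How high is the barrier at the geometry's own level? The calculation finds a barrier in electronic energy above the reactant at its lowest located minimum at B3LYP-D3(BJ)/def2-SVP in the gas phase that comes to 22.5 kcal/mol. Across the whole step it gives a reaction energy of -35.1 kcal/mol in electronic energy between the separate, relaxed molecules of the two sides at B3LYP-D3(BJ)/def2-SVP in the gas phase.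

What do the other levels say of this same saddle point? Take the relatives of the geometry's level to start with. One of them yields a barrier in electronic energy above the reactant at its lowest located minimum at B3LYP/def2-SVP//B3LYP-D3(BJ)/def2-SVP in the gas phase that comes to 25.2 kcal/mol. As a shift, set against B3LYP-D3(BJ)/def2-SVP, B3LYP/def2-SVP//B3LYP-D3(BJ)/def2-SVP raises the barrier, counted from the reactant at its lowest located minimum, by 2.7 kcal/mol, both in electronic energy in the gas phase. With the other basis set comes a barrier in electronic energy above the reactant at its lowest located minimum at B3LYP-D3(BJ)/6-31G(d)//B3LYP-D3(BJ)/def2-SVP in the gas phase that comes to 21.1 kcal/mol. Here set against B3LYP-D3(BJ)/def2-SVP, B3LYP-D3(BJ)/6-31G(d)//B3LYP-D3(BJ)/def2-SVP lowers the barrier, counted from the reactant at its lowest located minimum, by 1.3 kcal/mol, both in electronic energy in the gas phase.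

Next the two levels of a different family. For this saddle point one of them has a barrier in electronic energy above the reactant at its lowest located minimum at M06-2X/6-311+G(d,p)//B3LYP-D3(BJ)/def2-SVP in the gas phase that comes to 29.3 kcal/mol, and set against B3LYP-D3(BJ)/def2-SVP, M06-2X/6-311+G(d,p)//B3LYP-D3(BJ)/def2-SVP raises the barrier, counted from the reactant at its lowest located minimum, by 6.8 kcal/mol, both in electronic energy in the gas phase. For its partner, set against B3LYP-D3(BJ)/def2-SVP, M06-2X/def2-TZVP//B3LYP-D3(BJ)/def2-SVP raises the barrier, counted from the reactant at its lowest located minimum, by 7.6 kcal/mol, both in electronic energy in the gas phase.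

One level remains, and for it set against B3LYP-D3(BJ)/def2-SVP, ωB97X-D/def2-TZVP//B3LYP-D3(BJ)/def2-SVP raises the barrier, counted from the reactant at its lowest located minimum, by 5.7 kcal/mol, both in electronic energy in the gas phase.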